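For the step `C=[CH:2]C.[H]/N=[C:5](\N)[N:9](C)C>>C[NH:9]C.[H]/N=[C:5](\N)[C:2](=C)C`, what is the barrier at two levels of theory, where does the step stand among its class, and what allowance does a next step of the class need? The class of this step gathers steps that start from two molecules, drawn from a public data set and recomputed alike, in each of which, as here, a carbon-carbon bond forms, a hydrogen-nitrogen bond forms, a carbon-hydrogen bond breaks and a carbon-nitrogen bond breaks. For the class it counts which bonds change and which of them share an atom, nothing else in the molecules; no member has more than 10 non-hydrogen atoms. C5-C2 and N9-H2 have to be made, and C2-H2 and N9-C5 have to be broken. One partner is propene. Its C2 is the middle carbon of the chain: it bears H2 and a methyl group and carries the double bond to the methylene end. The other partner is a guanidine. Its C5 is bonded to three nitrogens: by a double bond to an imine nitrogen that bears hydrogen, by a single bond to an amino group, and by a single bond to N9. N9 bears two methyl groups and, as drawn, no hydrogen. Both molecules are neutral, and neither contains a ring. At the saddle point the reacting atoms C2, H2, N9 and C5 form a ring of four atoms. In the products, C5 bears C2 in place of N9, and N9 bears the former H2: one product is dimethylamine, the other an amidine with the isopropenyl group on C5. Gas phase, electronic energies, barriers from the separated molecules; the geometries come from B3LYP-D3(BJ)/def2-SVP. This step's barrier is 72.7 kcal/mol at M06-2X/def2-TZVP and 71.9 kcal/mol at ωB97M-V/def2-TZVP: it moves by -0.8 kcal/mol. The 130 steps of its class computed alike show 0.0 kcal/mol in the median for that change, eight of ten between -0.9 kcal/mol and +0.5 kcal/mol: this step lies inside that span. The class's median move is small, 0.0 kcal/mol, so it is the allowance that counts; take the barrier at M06-2X/def2-TZVP of a next step computed alike and add the median of its class; the barrier at ωB97M-V/def2-TZVP should lie within 0.9 kcal/mol of that: of the steps counted, eight of ten or more bear that out. Taken as it is, this step's barrier at M06-2X/def2-TZVP misses the one at ωB97M-V/def2-TZVP by 0.8 kcal/mol; once the median is added the distance is 0.8 kcal/mol (the sum: 72.7 kcal/mol): within the allowance. The 130 steps counted include this step.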